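Start with what the forecaster had in front of it: the structures, the bonds that change and the question, and none of the numbers you are about to meet. Here is the step as drawn: `c1ccc(cc1)[C@@H](CC[N:9](CC)CCC[CH2:8][Br:5])n1c(n(c2ccccc21)CC)=O>>c1ccc(cc1)[C@@H](CC[N+:9]1(CC)CCC[CH2:8]1)n1c(n(c2c1cccc2)CC)=O.[Br-:5]`. The step is a ring closure in which an amine drives out bromide from its own chain.

What can you read off the drawing? N9 is a neutral tertiary amine nitrogen. It carries an ethyl group, a chain to the carbon that bears the phenyl ring and the fused ring system, and a four-carbon chain whose terminal carbon, C8, bears Br5. N9-C8 forms and C8-Br5 breaks. The product is drawn as a cation with a new five-membered ring, beside a bromide ion. What could the forecaster not see? Any energy, any distance, any picture of the saddle point.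

So how would you reason from here? The forecaster reasoned that two neutral ends would become a separated cation and anion in the gas phase. It thought that nothing but their mutual attraction and the polarisable surroundings would ease that separation. The forecaster concluded that the transition state should be late and strongly polar. A late transition state should have the carbon-bromine bond stretched beyond its normal length and the new nitrogen-carbon bond fairly short. The forecaster judged that bromide should be a good leaving group and that C8, a primary carbon, should be open to attack by N9. The forecaster expected the short tether to bend the approach of N9 to C8 a little away from a line, at a small cost. It reasoned that the proximity of the reacting ends should offset that cost. It argued that the remote phenyl and carbonyl groups could offer some electrostatic help to the charge-separated transition state.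

Now the calculation. The geometries and energies were taken from OrbMol v2 (a neural network potential). Numbers mean gas-phase electronic energy, measured from the reactant-side minimum.

How high is the climb? The calculation yields a barrier of 22.6 kcal/mol. The blind guess of 23.0 kcal/mol for the barrier turned out 0.4 kcal/mol too high. Beside that climb stands a reaction energy of -2.8 kcal/mol between the path's two minima, where the products lie together as an ion pair. The path began from one starting conformer.

How far have the two changing bonds come at the saddle point? GFN2-xTB provided the Wiberg bond orders. The optimised structure has a C8-Br5 bond order of 0.54 at the transition state beside an N9-C8 bond order of 0.34. By these bond orders, the transition state lies earlier than the forecaster expected.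

And the distances? Take the bond to bromine, with C8-Br5 at 1.96 Å at the reactant end and C8-Br5 at 2.52 Å in the transition structure. The forecast of 2.62 Å for C8-Br5 ended up 0.10 Å too long. The new bond to nitrogen comes next, with an N9-C8 separation of 1.54 Å at the path's product end and N9-C8 at 2.04 Å in the transition structure. The forecast of 2.03 Å for N9-C8 lay 0.01 Å too short. The potential approximates ωB97M-V in def2-TZVPD.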